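`C[C:3](=[O:1])[C:7](c1ccccn1)=[C:5]=[O:4].CO[C:6]#[CH:10]>>CO[c:6]1[c:5](=[O:4])[c:7](-c2ccccn2)[c:3](C)[o:1][cH:10]1`

`C[C:3](=[O:1])[C:7](c1cccnc1)=[C:5]=[O:4].CO[C:6]#[CH:10]>>CO[c:6]1[c:5](=[O:4])[c:7](-c2cccnc2)[c:3](C)[o:1][cH:10]1`

As drawn, from left to right, either reaction is a [4+2] cycloaddition of an alpha-oxoketene with an alkyne to a 4H-pyran-4-one.

The single change between the 2-pyridyl member and the 3-pyridyl member is where the nitrogen stands in the pyridyl group on C7. In the 2-pyridyl member that nitrogen is bonded directly to the ring carbon attached to C7; in the 3-pyridyl member one ring carbon lies between the two. The rest of the two drawings is identical.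

In both members, C7 of the alpha-oxoketene carries the pyridyl group and an acetyl group, whose carbonyl carbon is C3 and whose carbonyl oxygen is O1. C7 is also double-bonded to C5, the ketene carbon, which is double-bonded to O4. The partner is methoxyacetylene: C6 carries the methoxy group, and C10 is the alkyne carbon with the hydrogen.

Two bonds form, O1-C10 and C5-C6, and no bond breaks. Around the new ring, C3-C7 rises to a double bond, while O1-C3 and C7-C5 each drop to a single bond and C10-C6 drops to a double bond.

C7 takes part in neither new bond. It is bonded to C5, an atom that gains a bond, and the pyridyl nitrogen stands outside the reacting atoms.

Each product is a six-membered ring of O1, C3, C7, C5, C6 and C10. C5 is its carbonyl carbon, C3 bears the methyl group, C6 the methoxy group and C7 the pyridyl group of its member.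

Electronic energy and the level B3LYP-D3(BJ)/def2-SVP apply to every barrier here; two barriers that lie 1.0 kcal/mol or less apart count as too close to call; one set of geometries, from the gas phase, serves both media; the zero of both barriers is the separated molecules.

In the gas phase one finds a barrier of 21.9 kcal/mol for the 2-pyridyl member and of 19.1 kcal/mol for the 3-pyridyl member, a gap of 2.8 kcal/mol with the 3-pyridyl member as the lower.

For the 2-pyridyl member the barrier in a conductor-like polarizable continuum model of toluene is 23.1 kcal/mol, for the 3-pyridyl member it is 20.3 kcal/mol: the 3-pyridyl member has the lower barrier, by 2.8 kcal/mol.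

With the change of medium the 2-pyridyl member's barrier moves by +1.2 kcal/mol and the 3-pyridyl member's by +1.2 kcal/mol; the gap, the 3-pyridyl member's barrier less the 2-pyridyl member's, stays at -2.8 kcal/mol: unchanged to the tenth.

Taking the counted pairs of the class together, 299 pairs of 216 reactions, by size, the median move is 1.4 kcal/mol for a barrier and 0.2 kcal/mol for a gap, and eight gaps of ten move by 0.4 kcal/mol or less; among the 196 pairs with a called gap in the gas phase the order is the same in the conductor-like model of toluene for 181, the other way round for none and too close to call for 15; this pair is one of those counted.

Should a further pair of this class come up, the gap in the gas phase carries over to the conductor-like model of toluene as it is, within 0.4 kcal/mol in eight cases of ten; the barriers themselves move at least twice as far: 1.4 kcal/mol in the median against 0.2 kcal/mol; none of these numbers says how accurate the continuum model is.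

The gap of this pair moves by 0.0 kcal/mol, which lies within the 0.4 kcal/mol that covers eight cases of ten; and the order stands: the lower barrier is the 3-pyridyl member's in the gas phase and in the conductor-like model of toluene.

How often such an estimate holds was counted on some computed cases of the class; for further cases it may hold less often.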